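What has to be known before anything else is what meets what: `O(c1c(cc(OC)cc1)/[CH:6]=[CH:7]/C(=O)c1cc(c[nH]1)Cl)C.[CH:8]1C[CH:2]=[CH:9][CH:4]=1.C1CCCC(C1)NC(=S)Nc1cc(cc(C(F)(F)F)c1)C(F)(F)F>>c1c(c(cc(OC)c1)[C@H:6]1[C@H:7](C(=O)c2[nH]cc(Cl)c2)[C@H:8]2C[C@@H:2]1[CH:9]=[CH:4]2)OC.FC(F)(c1cc(cc(c1)NC(=S)NC1CCCCC1)C(F)(F)F)F`. The forecaster thought that the cyclopentadiene would add across the alkene of the substrate while the aryl cyclohexyl thiourea would stay bound as a spectator activator. The forecaster had the structures, the bonds that change, the method and what was asked, but no number. It reasoned that the two nitrogen-hydrogen groups of the thiourea would hold the ketone oxygen and make the enone more electrophilic.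

How uneven should the two new bonds be? The forecaster reasoned that the largest acceptor orbital coefficient of the polarised enone would lie on C6, so it expected C6-C2 to be the shorter of the two. It expected the activation to widen the gap, because charge should flow from the diene into the carbonyl group as the first bond grew. The forecaster thought that the dimethoxyphenyl group on C6 might slightly delay C6-C2, but it did not expect a reversal. The forecaster expected C6-C2 to be a little longer than in a strongly polar case, with C7-C8 much longer.

And how high should the barrier be? The forecaster assumed that the partners would lie bound together in the gas phase, so that the barrier would gain nothing from their attraction. The forecaster judged that the very reactive diene and the activated carbonyl group should lower the barrier. It reasoned that donation from the aryl group and lost conjugation with the alkene should raise it.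

In kind, the step is a Diels-Alder reaction of an unsaturated carbonyl compound with a thiourea beside it. Which bonds must change, going by the drawing? C6-C2 and C7-C8 form, C6-C7, C2-C9 and C4-C8 drop to single bonds, and C9-C4 turns into a double bond.

OrbMol v2 (a neural network potential) yielded both geometries and energies. The potential approximates ωB97M-V with def2-TZVPD. A small network taught on similar steps at the potential's target DFT level corrected both geometries and energies. A sceptic asks what kind of number comes next: the zero is the starting minimum, with gas-phase electronic energy; in that minimum the molecules form a single complex.

How high is the climb, then? The calculation yields an activation barrier of 17.8 kcal/mol, and the blind forecast of 16.0 kcal/mol for the barrier ended up 1.8 kcal/mol too low. The step as a whole has a -19.7 kcal/mol reaction energy, from one end of the path to the other, with the products still together as one complex. The barrier starts from a single conformer and arrangement of the partners, and a lower one is not ruled out.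

What is needed to judge the bonds is a measure of their strength at the saddle point, and the Wiberg bond orders were computed with GFN2-xTB. The two new bonds show a bond order of 0.42 for C6-C2 at the saddle and a bond order of 0.23 for C7-C8. The alkene of the substrate has a bond order of 1.37 for C6-C7. The carbon chain of the diene has a bond order of 1.39 for C2-C9, a bond order of 1.41 for C9-C4 and a bond order of 1.48 for C4-C8.

What distance marks a finished bond here? The optimised structures give C6-C2 of length 1.57 Å at the end of the path and a C7-C8 distance of 1.57 Å at the product end. Now the saddle point itself: its structure has a C6-C2 distance of 2.04 Å in the transition state, and the forecast of 2.08 Å for C6-C2 lay 0.04 Å too long. The other new bond shows C7-C8 at 2.35 Å in the transition structure. The forecast of 2.62 Å for C7-C8 was 0.27 Å too long. Not drawn is a hydrogen bond at all three points, from a hydrogen on nitrogen of the aryl cyclohexyl thiourea to a carbonyl oxygen. The carbonyl group on the alkene lies under the diene (endo), and the other approach is not told here.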